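Student: Which bonds have to be made and broken to get from one side to the other in `C[N+:8](=[CH2:2])[N-:1]C(=O)C(F)(F)F.CS(=O)(=O)/[CH:5]=[CH:9]/C>>CS(=O)(=O)[C@H:5]1[N:1](C(=O)C(F)(F)F)[N:8](C)[CH2:2][C@@H:9]1C`?

Tutor: Two bonds have to be made, C2-C9 and N1-C5, and no atom leaves its partner outright: C2-N8 drops to a single bond, and C9-C5 drops to a single bond. As drawn, from left to right, this step is a 1,3-dipolar cycloaddition of an azomethine imine to an alkene. Take the molecule on the left. Its three-atom chain runs C2, N8, N1. C2 is a methylene end with two hydrogens, double-bonded to N8. N8 bears a formal positive charge and a methyl group. N1 bears a formal negative charge and is bonded to the carbonyl carbon of a trifluoroacetyl group. The second molecule is an alkene, drawn trans across the double bond between C5 and C9. C5, the partner of N1, has one hydrogen and a methylsulfonyl group bonded through sulfur. C9, the partner of C2, has one hydrogen and a methyl group. The ring of the product has five atoms, in the order C5, N1, N8, C2, C9, and its two nitrogens are neighbours. The formal charges are gone: N8 is neutral, with three single bonds, to the methyl group, C2 and N1, and N1 is neutral, with three single bonds, to N8, C5 and the carbonyl carbon. C5 and C9 are stereocentres in the product, each with its configuration drawn. All barriers rest on electronic energies from B3LYP-D3(BJ)/def2-SVP; the zero of every barrier is the separated molecules; nothing was optimised in a solvent model: the gas-phase geometries are kept, and the energy in such a model is computed on them as they are. This step has a barrier of 2.1 kcal/mol in the gas phase and one of 5.1 kcal/mol in a conductor-like polarizable continuum model of toluene: the change of medium shifts the barrier by +3.0 kcal/mol. Taking the 222 counted steps of the class together, the barrier shifts by a median of +1.6 kcal/mol, in eight of ten steps by +0.8 kcal/mol to +2.6 kcal/mol; this step belongs to those counted and lies above that span. For a further step that belongs to this class, the class's rule gives that step's barrier in the conductor-like model of toluene as the one in the gas phase plus 1.6 kcal/mol; the margin on that is 1.0 kcal/mol, the span's greatest distance from the median; the margin takes up the spread of the shift: how near a continuum model comes to a real solvent is another matter; with 1.0 kcal/mol of margin on 1.6 kcal/mol, eight cases of ten share the sign of the shift, while its size runs from +0.8 kcal/mol to +2.6 kcal/mol. On the present step 2.1 kcal/mol plus 1.6 kcal/mol comes out at 3.7 kcal/mol; the barrier computed in the conductor-like model of toluene is 5.1 kcal/mol, a distance of 1.4 kcal/mol, outside the margin; with nothing added the gap would be 3.0 kcal/mol. On the same geometries the more reliable ωB97M-V/def2-TZVP gives this step a gas-phase barrier of 11.3 kcal/mol.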